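`C[N-:7][N+:9]#[C:2]C(F)(F)F.CCO[C:3]#[CH:8]`

The ring of reacting atoms at the saddle point has five members, N7, N9, C2, C3 and C8, and they belong to this reaction: `C[N-:7][N+:9]#[C:2]C(F)(F)F.CCO[C:3]#[CH:8]>>CCO[c:3]1[c:2](C(F)(F)F)[n:9][n:7](C)[cH:8]1`. As drawn, from left to right, this step is a 1,3-dipolar cycloaddition of a nitrile imine to an alkyne.

Note to self: start with the left partner, the nitrile imine `C[N-:7][N+:9]#[C:2]C(F)(F)F`. Its chain runs from a methyl group on N7 through N9 to C2, and C2 carries a trifluoromethyl group. As drawn, N7 has a formal negative charge and N9 a formal positive charge. A single bond N9-N7 joins these two nitrogens, a triple bond joins N9 to C2, and N9 carries no substituent.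

The right partner is the alkyne `[CH:8]#[C:3]OCC`: a triple bond C3-C8, with an ethoxy group attached through its oxygen to C3 and a hydrogen on the terminal carbon, C8.

Careful with the labels here. The ethoxy end of the alkyne, C3, meets C2, the carbon with the trifluoromethyl group. The hydrogen end, C8, meets N7, the nitrogen with the methyl group. Two bonds form: C2-C3 and N7-C8. Each end of the nitrile imine chain bonds to one alkyne carbon. As drawn, C2-N9 drops from a triple to a double bond, and C3-C8 drops from a triple to a double bond.

The product `CCO[c:3]1[cH:8][n:7](C)[n:9][c:2]1C(F)(F)F` is a neutral pyrazole, with its new ring closed by C2-C3 and N7-C8. The trifluoromethyl group on C2 and the ethoxy group on C3 now stand on neighbouring ring carbons, C8 bears its hydrogen beside the methylated N7, and N9 is the bare ring nitrogen between C2 and N7.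

Counted from the separated molecules; in this class two molecules meet at the saddle point; all at B3LYP-D3(BJ)/def2-SVP in the gas phase, the geometries and harmonic frequencies too. The energy that vibrations keep at absolute zero, the zero-point energy, differs between starting point and saddle point: that difference is added. A correction of +0.3 kcal/mol leads from 5.0 kcal/mol in electronic energy to 5.3 kcal/mol with zero-point energy. 108 reactions counted for the class: a median correction of +0.8 kcal/mol, four in five between +0.5 kcal/mol and +1.1 kcal/mol. A margin of 0.3 kcal/mol around the electronic barrier plus 0.8 kcal/mol took in at least four in five of these reactions: keep it for a further reaction. Here: 5.8 kcal/mol by the sum, 5.3 kcal/mol by the calculation: 0.5 kcal/mol apart, outside the margin.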